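I start with the drawing. `C=C/[CH:4]=[C:6](c1ccc(Br)cc1)\[CH:2]=[CH:7]/[CH3:9]>>C=C[CH2:4]/[C:6](c1ccc(Br)cc1)=[CH:2]\[CH:7]=[CH2:9]` C6 carries a bromophenyl ring. C4, joined to C6 by a double bond, carries a vinyl group. C2 is bonded to C6 by a single bond and to C7 by a double bond. C7 holds the methyl carbon C9, and H9 is one of the three hydrogens on C9.

Now I compare the two sides. On the right, the former H9 stands on C4, so H9-C9 breaks and H9-C4 forms. C9-C7 rises to a double bond, and C2-C6 rises to a double bond. C7-C2 drops to a single bond, and C6-C4 drops to a single bond. The bromophenyl ring stays on C6, and the vinyl group stays on C4. The step drawn here, read from left to right, is a [1,5]-sigmatropic hydrogen shift.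

That settles the bonds, and I move on to the energy. Several questions are open. How high is the barrier? How far does that number move when I keep the geometries and change the level? What does a surrounding solvent do to it? Where does the step end?

One saddle point can carry several numbers, all correct, so I fix the convention. Energies are given in electronic energy at ωB97M-V/def2-TZVP//B3LYP-D3(BJ)/def2-SVP in the gas phase, unless something else is named, and a barrier is counted from the reactant at its lowest located minimum. For H9 moving from C9 to C4, the calculation finds a barrier in electronic energy above the reactant at its lowest located minimum at ωB97M-V/def2-TZVP//B3LYP-D3(BJ)/def2-SVP in the gas phase that comes to 40.5 kcal/mol.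

Now I hold the geometries still and change the level. The barrier in electronic energy above the reactant at its lowest located minimum in the gas phase, always with the saddle point and the minima on both sides as optimised at B3LYP-D3(BJ)/def2-SVP, comes to 37.5 kcal/mol at B3LYP-D3(BJ)/def2-SVP, 40.3 kcal/mol at B3LYP/6-31G(d), 40.3 kcal/mol at ωB97X-D/def2-TZVP and 40.5 kcal/mol at ωB97M-V/def2-TZVP. I take the shifts one at a time. Going from B3LYP-D3(BJ)/def2-SVP to B3LYP/6-31G(d)//B3LYP-D3(BJ)/def2-SVP, in electronic energy in the gas phase, raises the barrier, counted from the reactant at its lowest located minimum, by 2.8 kcal/mol. Likewise, going from B3LYP-D3(BJ)/def2-SVP to ωB97X-D/def2-TZVP//B3LYP-D3(BJ)/def2-SVP, in electronic energy in the gas phase, raises the barrier, counted from the reactant at its lowest located minimum, by 2.9 kcal/mol.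

Last comes the medium around the molecule. Going from the gas phase to a conductor-like polarizable continuum model of acetonitrile at B3LYP-D3(BJ)/def2-SVP, in electronic energy, moves the barrier, counted from the reactant at its lowest located minimum, by 0.3 kcal/mol, which counts as about the same, and going from the gas phase to the SMD (solvation model based on density) continuum model of acetonitrile at B3LYP-D3(BJ)/def2-SVP, in electronic energy, moves the barrier, counted from the reactant at its lowest located minimum, by 0.4 kcal/mol, which counts as about the same. I repeat the check with the second solvent. Going from the gas phase to a conductor-like polarizable continuum model of toluene at B3LYP-D3(BJ)/def2-SVP, in electronic energy, moves the barrier, counted from the reactant at its lowest located minimum, by 0.2 kcal/mol, which counts as about the same, and going from the gas phase to the SMD (solvation model based on density) continuum model of toluene at B3LYP-D3(BJ)/def2-SVP, in electronic energy, moves the barrier, counted from the reactant at its lowest located minimum, by 0.2 kcal/mol, which counts as about the same.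

That leaves the far end of the path, where C9 is a methylene end and C4 holds the former H9. The step shows a reaction energy in electronic energy between the minima at the two ends of the path at B3LYP-D3(BJ)/def2-SVP in the gas phase that comes to 3.1 kcal/mol. It also shows a reaction energy in electronic energy between the minima at the two ends of the path at ωB97M-V/def2-TZVP//B3LYP-D3(BJ)/def2-SVP in the gas phase that comes to 1.6 kcal/mol.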